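Which bonds change in the step `C[B:8](C)[CH2:9]/[CH:1]=[CH:4]\Cc1ccccc1>>C[B:8](C)[C@H:4](Cc1ccccc1)[CH:1]=[CH2:9]`, and how high is its barrier?

The bond B8-C4 has to be made and the bond B8-C9 has to be broken. As drawn, from left to right, this step is a 1,3-borotropic shift of an allylboron compound. The reactant is `C[B:8](C)[CH2:9]/[CH:1]=[CH:4]\Cc1ccccc1`, a neutral boron compound with no formal charge on any atom. Its boron atom B8 has three bonds: two to methyl groups and one to the methylene carbon C9. From C9 the chain runs on to C1, and C1-C4 is the drawn double bond. C1 and C4 each bear one hydrogen. C1 also bears C9, and C4 also bears a benzyl group, whose methylene carbon links C4 to a phenyl ring. These two substituents stand cis across the double bond. The reactant has no stereocentre.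

The reacting atoms are therefore the four of the chain B8, C9, C1, C4, and boron has to pass from one end of the three-carbon allyl unit to the other. One bond to boron forms and one breaks, and B8 stays three-coordinate on both sides of the reaction. The two methyl groups remain on B8, the benzyl group remains on C4, and no hydrogen changes its atom. Between the carbons, C9-C1 rises to a double bond and C1-C4 drops to a single bond. The product is `[CH2:9]=[CH:1][C@@H:4](Cc1ccccc1)[B:8](C)C`. What is new in it is the bond from B8 to C4, which makes C4 a stereocentre bearing boron, the benzyl group, one hydrogen and a vinyl group, whose terminal carbon is C9.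

The geometries come from B3LYP-D3(BJ)/def2-SVP; the barriers, electronic energies in the gas phase, count from the reactant at its lowest located minimum. 19.1 kcal/mol at B3LYP-D3(BJ)/def2-SVP, 16.5 kcal/mol at ωB97M-V/def2-TZVP: this step's barrier moves by -2.6 kcal/mol between the two. Among the 47 steps of its class computed alike the median move is -1.5 kcal/mol; between -2.9 kcal/mol and -0.9 kcal/mol lie eight of ten: this step lies inside that span. Add the class's median to a barrier at B3LYP-D3(BJ)/def2-SVP: in eight of ten or more of these steps the sum lay within 1.4 kcal/mol of the barrier at ωB97M-V/def2-TZVP; on a next step of the class allow for as much. For this step the sum is 17.6 kcal/mol and the barrier at ωB97M-V/def2-TZVP 16.5 kcal/mol: 1.1 kcal/mol apart, within the allowance.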